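A: Start with the ends of the chain in `O=[N+]([O-])c1cccc([C:10](=[CH:8]/[CH:2]=[CH2:9])/[CH:4]=[CH:11]\[CH3:1])c1>>O=[N+]([O-])c1cccc([C:10](/[CH:8]=[CH:2]\[CH3:9])=[CH:4]/[CH:11]=[CH2:1])c1`. C1 is a methyl carbon, C9 is a methylene end, and the nitrophenyl ring sits on C10, midway between them.

B: So the chain runs C1, C11, C4, C10, C8, C2, C9, and the ring stands on its central carbon. What moves?

A: H1 moves: the H1-C1 bond breaks and the H1-C9 bond forms. C1-C11, C4-C10 and C8-C2 rise to double bonds, while C11-C4, C10-C8 and C2-C9 drop to single bonds. No bond to the ring changes in the drawing.

A: The step drawn here, read from left to right, is a [1,7]-sigmatropic hydrogen shift.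

B: What could one foresee from the structures alone?

A: The forecaster reasoned that the methyl group simply switches ends. It concluded that the product is the same molecule as the reactant. The two sides should then lie level in energy.

B: And the height of the barrier?

A: The forecaster judged that this hydrogen shift should need moderate heating. It reasoned that coiling the two arms around C10 should cost something. The aryl group on C10 should add to that cost. The barrier should then stand slightly above that of the bare triene.

B: On what footing do we quote the energies?

A: The level is ωB97M-V/def2-TZVP//B3LYP-D3(BJ)/def2-SVP in the gas phase and the energies are given in electronic energy, unless something else is named; a barrier is counted from the reactant at its lowest located minimum. The saddle point gives a barrier in electronic energy above the reactant at its lowest located minimum at ωB97M-V/def2-TZVP//B3LYP-D3(BJ)/def2-SVP in the gas phase that comes to 27.3 kcal/mol. The blind forecast of 26.0 kcal/mol for the barrier in electronic energy above the reactant at its lowest located minimum at ωB97M-V/def2-TZVP//B3LYP-D3(BJ)/def2-SVP in the gas phase was 1.3 kcal/mol too low, which counts as a hit.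

B: And with zero-point energy?

A: That gives a barrier in electronic energy with zero-point energy above the reactant at its lowest located minimum at ωB97M-V/def2-TZVP//B3LYP-D3(BJ)/def2-SVP in the gas phase that comes to 25.0 kcal/mol.

B: Enthalpy?

A: There the step shows a barrier in enthalpy above the reactant at its lowest located minimum at ωB97M-V/def2-TZVP//B3LYP-D3(BJ)/def2-SVP in the gas phase that comes to 24.0 kcal/mol.

B: Free energy?

A: The step needs a barrier in free energy (harmonic, 1 atm) above the reactant at its lowest located minimum at ωB97M-V/def2-TZVP//B3LYP-D3(BJ)/def2-SVP in the gas phase that comes to 26.6 kcal/mol.

B: What is the treatment of low modes after Grimme?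

A: It places each vibration's entropy between that of a harmonic oscillator and that of a free rotor, the softer the vibration the closer to the rotor, while zero-point energy and enthalpy stay harmonic. The step then shows a barrier in free energy (low modes after Grimme, 1 atm) above the reactant at its lowest located minimum at ωB97M-V/def2-TZVP//B3LYP-D3(BJ)/def2-SVP in the gas phase that comes to 26.2 kcal/mol.

B: And the standard state?

A: The harmonic route ends at a barrier in free energy (harmonic, 1 M) above the reactant at its lowest located minimum at ωB97M-V/def2-TZVP//B3LYP-D3(BJ)/def2-SVP in the gas phase that comes to 26.6 kcal/mol. The Grimme route ends at a barrier in free energy (low modes after Grimme, 1 M) above the reactant at its lowest located minimum at ωB97M-V/def2-TZVP//B3LYP-D3(BJ)/def2-SVP in the gas phase that comes to 26.2 kcal/mol.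

B: Where does the step lead?

A: The path closes with a reaction energy of 0.0 kcal/mol in electronic energy between the minima at the two ends of the path at ωB97M-V/def2-TZVP//B3LYP-D3(BJ)/def2-SVP in the gas phase. The step also shows a reaction energy of 0.1 kcal/mol in electronic energy between the minima at the two ends of the path at B3LYP-D3(BJ)/def2-SVP in the gas phase. Last comes a reaction energy of 0.0 kcal/mol in electronic energy between the separate, relaxed molecules of the two sides at ωB97M-V/def2-TZVP//B3LYP-D3(BJ)/def2-SVP in the gas phase. The blind forecast of 0.0 kcal/mol for the reaction energy in electronic energy between the separate, relaxed molecules of the two sides at ωB97M-V/def2-TZVP//B3LYP-D3(BJ)/def2-SVP in the gas phase was exactly right, which counts as a hit.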